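I start with the rings as drawn, `CCO[C:5]1=[C:8](C)[CH2:2][S:7](=O)(=O)[CH2:1]1` and `COC(=O)[C:5]1=[C:8](C)[CH2:2][S:7](=O)(=O)[CH2:1]1`. Each is a five-membered ring. S7 carries two oxygens and sits between the methylene carbons C1 and C2. C1 is bonded to C5, C2 is bonded to C8, and a double bond joins C5 and C8. C8 carries a methyl group in both. C5 is the position that varies: ethoxy in one member, methoxycarbonyl in the other. That is the one change. I note where it sits. C5 holds no bond to sulfur, and it stands right next to C1, which does.

Now the step as drawn. C1-S7 breaks. C2-S7 breaks. Sulfur dioxide leaves, and what remains is the diene `[CH2:2]=[C:8](C)[C:5](=[CH2:1])OCC` or `[CH2:2]=[C:8](C)[C:5](=[CH2:1])C(=O)OC`, with methylene ends at C1 and C2. C5-C1 rises to a double bond. C2-C8 rises to a double bond. C8-C5 drops to a single bond. The varied group ends up on an inner carbon of the diene.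

What should that group do? The forecaster reasoned that the departing sulfur dioxide would leave the carbon skeleton somewhat electron-poor at the transition state. It thought that an ethoxy group would feed oxygen lone-pair density into that skeleton. The forecaster expected this help to be stronger at the transition state than in the reactant. It argued that the ester group would pull density out of the same skeleton. The forecaster concluded that the ethoxy member should have the lower barrier, and it guessed a definite gap between the two members.

Unless something else is named, an energy here is an electronic energy at ωB97M-V/def2-TZVP on geometries from B3LYP-D3(BJ)/def2-SVP in the gas phase, and a barrier is counted from the reactant at its lowest located minimum. On the direction of the effect, the blind forecast that the ethoxy member would have the lower barrier holds: the barrier in electronic energy above the reactant at its lowest located minimum at ωB97M-V/def2-TZVP//B3LYP-D3(BJ)/def2-SVP in the gas phase for the methoxycarbonyl member, 36.1 kcal/mol, is higher than that for the ethoxy member, 31.6 kcal/mol. The blind forecast of 2.0 kcal/mol for the gap by which the ethoxy member would lie below the other, both barriers taken in electronic energy above the reactant at its lowest located minimum at ωB97M-V/def2-TZVP//B3LYP-D3(BJ)/def2-SVP in the gas phase, came out 2.5 kcal/mol too small. With ethoxy on C5 in place of methoxycarbonyl, the barrier in electronic energy above the reactant at its lowest located minimum at ωB97M-V/def2-TZVP//B3LYP-D3(BJ)/def2-SVP in the gas phase of the ethoxy member lies 4.5 kcal/mol below that of the methoxycarbonyl member.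

Next I look inside the two transition states. By bond order is meant the Wiberg bond order in the IAO basis, by charge the IAO charge, at B3LYP-D3(BJ)/def2-SVP. The group stands on C5. C5 is bonded to C1. The bond to ask about next is C1-S7. The share of its change in bond order that C1-S7 has made at the transition state of the ethoxy member, 33%, is smaller than that at the transition state of the methoxycarbonyl member, 59%. I commit to that and move across the ring. There sits C2, bonded to C8 with its methyl group. Now C2-S7. The share of its change in bond order that C2-S7 has made at the transition state of the methoxycarbonyl member, 57%, and that at the transition state of the ethoxy member, 57%, are about the same. I compare the two bonds inside each member. At the transition state of the ethoxy member, C2-S7 is further along than C1-S7, and C1-S7 and C2-S7 are about equally far along at the transition state of the methoxycarbonyl member.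

How does each transition state sit between the two ends of the step? The transition state is central in both members. Where does the step end, once sulfur dioxide has gone? The reaction energy in electronic energy between the separate, relaxed molecules of the two sides at ωB97M-V/def2-TZVP//B3LYP-D3(BJ)/def2-SVP in the gas phase for the ethoxy member, 15.1 kcal/mol, is lower than that for the methoxycarbonyl member, 21.9 kcal/mol.

Charges remain. I read them at the atoms that part, sulfur to begin with, then C2. The charge on S7 at the transition state of the methoxycarbonyl member, 1.51 e, is more negative than that at the transition state of the ethoxy member, 1.56 e. The charge on C2 at the transition state of the ethoxy member, -0.30 e, is more positive than that at the transition state of the methoxycarbonyl member, -0.34 e. That leaves C1, the carbon bonded to the varied position. The charge on C1 at the transition state of the ethoxy member, -0.42 e, is more negative than that at the transition state of the methoxycarbonyl member, -0.29 e. Does the charge on C1 go along with the barrier here?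

In this pair the lower barrier in electronic energy above the reactant at its lowest located minimum at ωB97M-V/def2-TZVP//B3LYP-D3(BJ)/def2-SVP in the gas phase goes with the more negative charge on C1 at the transition state.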